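`CC(C)/[CH:8]=[S+:6]/[O-:5].Fc1c(F)c(F)c([CH:4]=[CH2:7])c(F)c1F>>CC(C)[C@H:8]1[S:6][O:5][C@H:4](c2c(F)c(F)c(F)c(F)c2F)[CH2:7]1`

`CC(C)/[CH:8]=[S+:6]/[O-:5].C1CC1[CH:4]=[CH2:7]>>CC(C)[C@H:8]1[S:6][O:5][C@H:4](C2CC2)[CH2:7]1`

The two reactions drawn here belong to one class: read from left to right, each is a 1,3-dipolar cycloaddition of a sulfine (a thiocarbonyl oxide) to an alkene.

Swap one group on the alkene and the pentafluorophenyl member becomes the cyclopropyl member; every other atom in the two drawings is the same. That group sits on C4, directly on a reacting atom. In the pentafluorophenyl member it is a benzene ring carrying five fluorines, joined to C4 through its sixth ring carbon. In the cyclopropyl member it is a three-membered ring of carbons, joined to C4 through one of them. The other alkene carbon, C7, is a bare methylene end in both members.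

The dipole is the same sulfine in both reactions. Its chain runs C8, S6, O5: C8 carries one hydrogen and an isopropyl group and is double-bonded to S6, S6 holds the formal positive charge, and O5, singly bonded to S6, holds the formal negative charge. Two new bonds form: C8-C7 joins the dipole's carbon to the methylene end of the alkene, and O5-C4 joins its oxygen to the carbon bearing the changed group. Neither reaction as drawn breaks a bond outright. C8-S6 drops to a single bond, and C7-C4 drops to a single bond.

The products are five-membered rings of C8, S6, O5, C4 and C7, with the sulfur and oxygen bonded to each other and no formal charges left. Each product has the isopropyl group on C8 and the changed group on C4, with a drawn configuration at both carbons and the methylene C7 between them.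

Either member's barrier starts from the separated molecules; no lower barrier is named where the two lie within 1.0 kcal/mol; each structure is the one optimised at B3LYP-D3(BJ)/def2-SVP, whatever the level of its energy; the barriers are told in electronic energy, in the gas phase.

The pentafluorophenyl member's barrier stands at 14.1 kcal/mol and the cyclopropyl member's at 16.3 kcal/mol at B3LYP/def2-SVP; the pentafluorophenyl member's is the lower by 2.2 kcal/mol.

At B3LYP-D3(BJ)/def2-SVP one finds a barrier of 4.6 kcal/mol for the pentafluorophenyl member and of 7.7 kcal/mol for the cyclopropyl member: the pentafluorophenyl member has the lower one, by 3.1 kcal/mol.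

Set against B3LYP/def2-SVP, B3LYP-D3(BJ)/def2-SVP moves the pentafluorophenyl member's barrier by -9.5 kcal/mol and the cyclopropyl member's by -8.6 kcal/mol; with its sign, as the cyclopropyl member's barrier less the pentafluorophenyl member's, the gap reads +2.2 kcal/mol and then +3.1 kcal/mol: a move of 0.9 kcal/mol.

Taking the counted pairs of the class together, 436 pairs of 356 reactions, by size, the median move is 10.2 kcal/mol for a barrier and 0.6 kcal/mol for a gap, and eight gaps of ten move by 1.1 kcal/mol or less; counted over the 280 pairs whose gap is called at B3LYP/def2-SVP: the same order at B3LYP-D3(BJ)/def2-SVP in 250, the other order in none, too close to call in 30; this pair is among those counted.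

For a further pair of this class, the estimate of the gap at B3LYP-D3(BJ)/def2-SVP is the gap at B3LYP/def2-SVP, to within 1.1 kcal/mol in eight cases of ten; the barriers themselves move at least twice as far: 10.2 kcal/mol in the median against 0.6 kcal/mol; how true either level is lies outside these numbers.

The gap of this pair moves by 0.9 kcal/mol, which lies within the 1.1 kcal/mol of eight in ten; the pentafluorophenyl member has the lower barrier at B3LYP/def2-SVP and at B3LYP-D3(BJ)/def2-SVP alike: the order holds.

How often such an estimate holds was counted on some computed cases of the class; for further cases it may hold less often.

The def2-SVP basis is too small for the bonds of oxidised sulfur. B3LYP-D3(BJ)/def2-SVP puts the barriers too low: on the same geometries ωB97M-V/def2-TZVP gives 16.7 kcal/mol for the pentafluorophenyl member and 18.8 kcal/mol for the cyclopropyl member.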